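`CC(=O)[C:3]#[N+:1][O-:8].C1[CH:7]=[CH:9]1`

Five atoms, C3, N1, O8, C9 and C7, make up the ring in which the bonds change at the transition state. Three of them belong to `CC(=O)[C:3]#[N+:1][O-:8]`, a nitrile oxide in which C3 is triple-bonded to N1 and N1 is singly bonded to O8. As drawn, N1 bears a formal positive charge and O8 a formal negative charge. C3 carries this molecule's one substituent, an acetyl group, whose carbonyl carbon is bonded directly to C3 and also bears a methyl group and the carbonyl oxygen. The other two atoms belong to `C1[CH:7]=[CH:9]1`, cyclopropene. This molecule is a three-membered carbon ring. C7 and C9 are joined by its double bond, each bears one hydrogen, and both are bonded to the methylene carbon, which lies outside the ring of reacting atoms. Two new bonds join the molecules: C3-C7 forms at one end and O8-C9 forms at the other. In the same step, C3-N1 drops to a double bond and C7-C9 drops to a single bond. The drawn product, `CC(=O)[C:3]1=[N:1][O:8][C@@H:9]2C[C@H:7]12`, carries no formal charges. It is bicyclic. A five-membered ring and a three-membered ring share one edge. The larger ring runs from C3 through N1, O8, C9 and C7 back to C3. The shared edge is C7-C9, and the methylene carbon bridges its two atoms. O8 links N1 to C9. The acetyl group ends up on C3, the ring carbon that is double-bonded to N1 and singly bonded to C7. C7 and C9 each keep one hydrogen, and both are drawn as stereocentres. As drawn, this reaction is a 1,3-dipolar cycloaddition of a nitrile oxide to an alkene; a card of that class is counted over 54 such reactions that we have computed ourselves, each with a path that joins its two ends; all of them pair a nitrile oxide with a cyclopropene. At ωB97M-V/def2-TZVP//B3LYP-D3(BJ)/def2-SVP in the gas phase, all energies are electronic; a barrier counts from the separated molecules. Eight of ten barriers of the card lie between 8.6 kcal/mol and 12.7 kcal/mol; the median is 9.7 kcal/mol. The card's test on itself: each member is left out in turn and given the median of the others; the mean absolute error is 1.4 kcal/mol, and 70% of the estimates lie within two kcal/mol. For this reaction the estimate, the median of the other members, is 9.7 kcal/mol. Calculated, the barrier is 6.9 kcal/mol. Against the card's middle eight tenths this barrier lies under the span's lower end. At 2.8 kcal/mol too high, the estimate's miss is larger than the card's mean error of 1.4 kcal/mol. At the saddle point, C3-C7: between 2.26 Å and 2.31 Å in eight of ten of the card's reactions, 2.28 Å by the card's estimate, 2.23 Å in the calculation; O8-C9: between 2.35 Å and 2.52 Å in eight of ten of the card's reactions, 2.43 Å by the card's estimate, 2.65 Å in the calculation. By how far its bonds have changed, this is an early transition state.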